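What did the forecaster have in front of it? The drawn structures, the list of bonds that change, the level and the medium. What it lacked was every number of the calculation. I start from the same place.

I look at the reaction, `C[Si](C)(C)[N:8]=[N+:5]=[N-:4].NC(=O)[CH:9]=[CH2:3]>>C[Si](C)(C)[N:8]1[N:5]=[N:4][CH2:3][C@H:9]1C(N)=O`. To fix the names, partner A is `C[Si](C)(C)[N:8]=[N+:5]=[N-:4]`, which bears N4, N5 and N8, and partner B is `[CH2:3]=[CH:9]C(N)=O`, which bears C3 and C9. The three nitrogens stand in a row, with the trimethylsilyl group on N8. The alkene has a methylene end, C3, and the amide group sits on C9. Two new bonds are needed: N8-C9 forms and N4-C3 forms. With them a ring of five atoms closes in the product. I commit to that and move on.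

Now the forecaster's line of thought. The forecaster reasoned that the amide group pulls electrons out of the alkene. It reasoned that the filled orbital of the azide would therefore meet the empty orbital of the alkene. The forecaster pictured that empty orbital as concentrated on C3, and it mistakenly thought that the filled orbital would weigh heaviest on N4, though in an azide that orbital is largest on the substituted nitrogen, here N8. The N4-C3 contact was expected to be the tighter one at the saddle point. The forecaster argued that the silyl group takes up room just where N8 must reach C9, so it expected N8-C9 to stay the longer contact. For the barrier, the forecaster reasoned that the azide would have to bend and the alkene would have to pyramidalize. It thought that the silyl group would give some of that cost back. For the position, the forecaster judged that the two uneven contacts would average out to a central saddle point.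

Time for the geometry. I take the silyl side to begin with. The optimised saddle point has an N8-C9 distance of 2.10 Å at the transition state. The forecast of 2.40 Å for N8-C9 came out 0.30 Å too long. Next the methylene side, where I find an N4-C3 distance of 2.05 Å. For this contact, the forecast of 2.15 Å for N4-C3 came out 0.10 Å too long, which counts as a hit. Set side by side, N4-C3 at the transition state, 2.05 Å, is shorter than N8-C9, 2.10 Å.

How far along are these bonds? I need a yardstick: by bond order is meant the Wiberg bond order in the IAO basis, at B3LYP-D3(BJ)/def2-SVP. On that yardstick, N8-C9 stands at 37% of its change in bond order at the transition state, and N4-C3 stands at 44% of its change in bond order. Pooling the two, on average the two forming bonds stand at 40% of their change in bond order. As to where the saddle point lies, the blind forecast that the transition state would be central holds: the saddle point is central. I also note that along the path the bonds change in one stage.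

Now the energies. I state the convention once: the level is ωB97M-V/def2-TZVP//B3LYP-D3(BJ)/def2-SVP in the gas phase and the energies are given in enthalpy, unless something else is named; a barrier is counted from the complex of the two partners. What does it cost to bring each partner into shape? Here the electronic distortion energy of partner A at B3LYP-D3(BJ)/def2-SVP in the gas phase, 26.4 kcal/mol, is larger than that of partner B, 9.4 kcal/mol. The bookkeeping closes, as the 26.4 kcal/mol of electronic energy to distort partner A, the 9.4 kcal/mol of electronic energy to distort partner B and the electronic interaction energy of -23.9 kcal/mol between them add up to the barrier of 11.9 kcal/mol in electronic energy above the separated molecules at B3LYP-D3(BJ)/def2-SVP in the gas phase. From one end of the path to the other the calculation finds a reaction energy in enthalpy between the minima at the two ends of the path at ωB97M-V/def2-TZVP//B3LYP-D3(BJ)/def2-SVP in the gas phase that comes to -17.8 kcal/mol. That leaves the climb itself. Computed, it is a barrier in enthalpy above the complex of the two partners at ωB97M-V/def2-TZVP//B3LYP-D3(BJ)/def2-SVP in the gas phase that comes to 23.9 kcal/mol. The blind forecast of 22.0 kcal/mol for the barrier in enthalpy above the complex of the two partners at ωB97M-V/def2-TZVP//B3LYP-D3(BJ)/def2-SVP in the gas phase came out 1.9 kcal/mol too low, which counts as a hit.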